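Start with the structures, class: `CCC(=O)C[N+:4]([B-:2](F)(F)[CH2:8][CH:7]=[CH2:1])=[CH2:9]>>CCC(=O)C[N:4]([B:2](F)F)[CH2:9][CH2:1][CH:7]=[CH2:8]`. On the left, B2 carries two fluorines and the allyl group, bonded through C8, and B2 is also bonded to N4. N4 has a double bond to the methylene carbon C9, and it bears a chain with a ketone group. What charges do you see? B2 has the formal negative charge, N4 the formal positive one. At the other end of the allyl group sits C1, doubly bonded to C7. What must change? C1-C9 forms and C8-B2 breaks. C7-C8 rises to a double bond, while C1-C7 and N4-C9 each drop to a single bond.

As drawn, from left to right, this step is a transfer of the allyl group from boron to the imine carbon within the adduct of an allylborane with an imine, over a ring of six, giving an aminoborane. In the calculation, the reacting atoms at the transition state form a ring of six atoms, in a chair.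

So how high is the barrier? And what happens to that number when you change the kind of energy, the level or the medium? Let us fix our terms: unless the sentence names something else, read every energy as electronic energy at ωB97M-V/def2-TZVP on geometries from B3LYP-D3(BJ)/def2-SVP in the gas phase and every barrier as measured from the reactant at its lowest located minimum. On that footing, the calculation finds a barrier of 6.8 kcal/mol in electronic energy above the reactant at its lowest located minimum at ωB97M-V/def2-TZVP//B3LYP-D3(BJ)/def2-SVP in the gas phase.

Now go through the kinds of energy. Zero-point energy is the vibrational energy that a molecule retains even at absolute zero. With that term included, you read a barrier of 7.2 kcal/mol in electronic energy with zero-point energy above the reactant at its lowest located minimum at ωB97M-V/def2-TZVP//B3LYP-D3(BJ)/def2-SVP in the gas phase. For enthalpy, the step has a barrier of 6.5 kcal/mol in enthalpy above the reactant at its lowest located minimum at ωB97M-V/def2-TZVP//B3LYP-D3(BJ)/def2-SVP in the gas phase. And for free energy? Here you arrive at a barrier of 8.4 kcal/mol in free energy (harmonic, 1 atm) above the reactant at its lowest located minimum at ωB97M-V/def2-TZVP//B3LYP-D3(BJ)/def2-SVP in the gas phase. Change the treatment of the low modes, and the saddle point stands at a barrier of 8.1 kcal/mol in free energy (low modes after Grimme, 1 atm) above the reactant at its lowest located minimum at ωB97M-V/def2-TZVP//B3LYP-D3(BJ)/def2-SVP in the gas phase. With the other standard state, you find a barrier of 8.4 kcal/mol in free energy (harmonic, 1 M) above the reactant at its lowest located minimum at ωB97M-V/def2-TZVP//B3LYP-D3(BJ)/def2-SVP in the gas phase and a barrier of 8.1 kcal/mol in free energy (low modes after Grimme, 1 M) above the reactant at its lowest located minimum at ωB97M-V/def2-TZVP//B3LYP-D3(BJ)/def2-SVP in the gas phase.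

Next, keep the geometries and change the level. On the geometries optimised at B3LYP-D3(BJ)/def2-SVP, the saddle point's and those of the minima on both sides, the barrier in electronic energy above the reactant at its lowest located minimum in the gas phase comes to 4.2 kcal/mol at B3LYP-D3(BJ)/def2-SVP, 4.8 kcal/mol at B3LYP/6-31G(d), 5.5 kcal/mol at B3LYP-D3(BJ)/def2-TZVP, 6.1 kcal/mol at M06-2X/def2-TZVP and 6.8 kcal/mol at ωB97M-V/def2-TZVP. How does each compare with the level of the geometry? From B3LYP-D3(BJ)/def2-SVP to B3LYP/6-31G(d)//B3LYP-D3(BJ)/def2-SVP the barrier, counted from the reactant at its lowest located minimum, moves by 0.6 kcal/mol: the two values count as about the same; both barriers are in electronic energy in the gas phase. From B3LYP-D3(BJ)/def2-SVP to B3LYP-D3(BJ)/def2-TZVP//B3LYP-D3(BJ)/def2-SVP the barrier, counted from the reactant at its lowest located minimum, rises by 1.3 kcal/mol; both barriers are in electronic energy in the gas phase. From B3LYP-D3(BJ)/def2-SVP to M06-2X/def2-TZVP//B3LYP-D3(BJ)/def2-SVP the barrier, counted from the reactant at its lowest located minimum, rises by 1.9 kcal/mol; both barriers are in electronic energy in the gas phase.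

Now for the medium, with two solvents and two continuum models of each. In the case of the first solvent, the barrier, counted from the reactant at its lowest located minimum, moves by 0.6 kcal/mol on the way from the gas phase into a conductor-like polarizable continuum model of toluene, at B3LYP-D3(BJ)/def2-SVP, in electronic energy: the two values count as about the same. With its second model, the barrier, counted from the reactant at its lowest located minimum, moves by 0.5 kcal/mol on the way from the gas phase into the SMD (solvation model based on density) continuum model of toluene, at B3LYP-D3(BJ)/def2-SVP, in electronic energy: the two values count as about the same. Turning to the other solvent, the barrier, counted from the reactant at its lowest located minimum, rises by 1.2 kcal/mol on the way from the gas phase into a conductor-like polarizable continuum model of acetonitrile, at B3LYP-D3(BJ)/def2-SVP, in electronic energy. Its second model completes the set: the barrier, counted from the reactant at its lowest located minimum, rises by 1.4 kcal/mol on the way from the gas phase into the SMD (solvation model based on density) continuum model of acetonitrile, at B3LYP-D3(BJ)/def2-SVP, in electronic energy.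

Where does the step lead? The path shows a reaction energy that comes to -24.7 kcal/mol in electronic energy between the minima at the two ends of the path at B3LYP-D3(BJ)/def2-SVP in the gas phase. It also shows a reaction energy that comes to -26.5 kcal/mol in electronic energy between the minima at the two ends of the path at ωB97M-V/def2-TZVP//B3LYP-D3(BJ)/def2-SVP in the gas phase.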